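The forecaster could see the two drawn structures, the list of bonds that change, and the level and medium of the calculation; it could see no length, no bond order and no energy. The reactant is `C/[C:6](=[CH:4]\O)[C:3](C)(O)[CH:1]=O` and the product is `C[C:6]1([CH:1]=O)[CH:4](O)[C:3]1(C)O`. In the reactant C3 carries a methyl group, a hydroxyl group and the formyl carbon C1, and it is bonded to C6, which is drawn with a double bond to C4. C4 bears a hydroxyl group. In the product the formyl group stands on C6, and C3, C4 and C6 make up a three-membered ring. Read off the drawings, C3-C4 forms, C6-C1 forms and C3-C1 breaks. The reacting atoms C1, C3, C4 and C6 form a ring of four atoms at the transition state.

The forecaster reasoned that C6 would attack the aldehyde carbon C1, and that C4 would be left short of electrons. It reasoned that the pair of the breaking bond would then go to C3, which would use it to bond to C4. The forecaster concluded that the three bond changes should be coupled into one event. On the cost, the forecaster argued that a carbon-carbon single bond would have to be given up, that a three-membered ring would have to be built and that the conjugation of the enol would be lost. It thought that the hydroxyl group on C3 and the regained carbonyl group would offset this only in part. A high barrier was therefore expected. For the geometry, the forecaster pictured the breaking C3-C1 bond as well stretched and expected the forming C3-C4 bond to be fairly long. The transition state was expected to be central.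

The saddle point and the energies are the RGD1 data set's: electronic energies at B3LYP-D3/TZVP in the gas phase, each side as the set optimised it. The set assigned the saddle point to this reaction with a trained classifier and reports no path followed from it at a DFT level. Bond orders (Wiberg, IAO basis) and IAO charges are ours, at B3LYP-D3(BJ)/def2-SVP on the set's geometries.

The geometry of the four-membered array comes before the energies. The calculation gives lengths of 1.90 Å for C3-C4 and 1.65 Å for C6-C1 and 1.59 Å for C3-C1 at the transition state. The bond orders at the same point describe the two bonds at C3: the calculation gives a bond order of 0.49 for C3-C4 and a bond order of 0.77 for C3-C1. The formyl carbon is held from the other side as well, with a bond order of 0.73 for C6-C1, while the former double bond shows a bond order of 1.27 for C6-C4. On how far each bond at C3 has come: C3-C4 has made 51% of its change in bond order, and C3-C1 has made 16% of its change in bond order. For the migrating group's new attachment, C6-C1 has made 72% of its change in bond order. Over the whole set, on average the three forming and breaking bonds stand at 47% of their change in bond order.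

The energies are next. The calculation gives a barrier of 71.7 kcal/mol above the reactant. Between the two sides it gives a 6.9 kcal/mol reaction energy. For the back reaction it gives a 64.8 kcal/mol reverse barrier above the product.

The verdicts can now be taken item by item. On the height of the saddle point: the blind forecast of 40.0 kcal/mol for the barrier was 31.7 kcal/mol too low. On the ring-closing bond: the blind forecast of 2.05 Å for C3-C4 at the transition state was 0.15 Å too long, which counts as a hit. On the bond to the migrating formyl carbon: the forecast of 2.15 Å for C3-C1 was 0.56 Å too long. On the position of the transition state: the blind forecast that the transition state would be central holds: this is a central transition state.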